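`C[Si](C)(C)C[C:8]1=[CH:3][CH2:5][N:2]=[N:4][C@H:7]1C>>C[Si](C)(C)C/[C:8](=[CH:7]/C)[CH:3]=[CH2:5].[N:4]#[N:2]`

`C[Si](C)(C)O[C:8]1=[CH:3][CH2:5][N:2]=[N:4][C@H:7]1C>>C[Si](C)(C)O/[C:8](=[CH:7]/C)[CH:3]=[CH2:5].[N:4]#[N:2]`

Each of the two reactions drawn here, read from left to right, is a retro-Diels-Alder loss of dinitrogen from a 3,6-dihydropyridazine to a diene.

The single change between the two structures is the group on C8: a (trimethylsilyl)methyl group in the (trimethylsilyl)methyl member, a trimethylsiloxy group in the trimethylsiloxy member. The (trimethylsilyl)methyl member links silicon to C8 through a methylene carbon, the trimethylsiloxy member through an oxygen; silicon carries three methyl groups either way. Each reactant is a six-membered ring with two adjacent nitrogens. Going round it: C8, C3, C5, N2, N4, C7, and back to C8. C8-C3 is the ring's carbon-carbon double bond and N2-N4 its nitrogen-nitrogen double bond. C5 is a methylene carbon; C7 is a stereocentre carrying a methyl group and a hydrogen. In both reactions, C7-N4 and C5-N2 break, and no new bond forms. C7-C8 rises to a double bond, C3-C5 rises to a double bond, C8-C3 drops to a single bond, and N2-N4 rises to a triple bond. C8 belongs to neither breaking bond, but it is bonded directly to C7, so the changed group sits next to an atom that loses a bond. C3 stands between C8 and C5. The products are dinitrogen, from N2 and N4, and an open-chain diene with C5, C3, C8 and C7 in a row, a terminal methylene at C5, the methyl group on C7 and the changed group on C8.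

Both levels are asked on one set of geometries, optimised at B3LYP-D3(BJ)/def2-SVP; for either member a barrier is the height above the reactant at its lowest located minimum; the numbers compared are electronic energies in the gas phase; no lower barrier is named where the two lie within 1.0 kcal/mol. The barriers at B3LYP-D3(BJ)/def2-SVP are 13.0 kcal/mol for the (trimethylsilyl)methyl member and 14.6 kcal/mol for the trimethylsiloxy member, a gap of 1.6 kcal/mol with the (trimethylsilyl)methyl member as the lower. The (trimethylsilyl)methyl member's barrier stands at 11.6 kcal/mol and the trimethylsiloxy member's at 12.4 kcal/mol at B3LYP-D3(BJ)/def2-TZVP; with 0.8 kcal/mol between the two, the barriers are too close to call. Set against B3LYP-D3(BJ)/def2-SVP, B3LYP-D3(BJ)/def2-TZVP moves the (trimethylsilyl)methyl member's barrier by -1.4 kcal/mol and the trimethylsiloxy member's by -2.2 kcal/mol; the trimethylsiloxy member's barrier less the (trimethylsilyl)methyl member's makes a gap of +1.6 kcal/mol before the change and of +0.8 kcal/mol after, a move of 0.8 kcal/mol. Taking the counted pairs of the class together, 315 pairs of 253 reactions, a barrier's move has a median size of 1.6 kcal/mol, a gap's move one of 0.3 kcal/mol, and eight of ten gaps move by no more than 0.7 kcal/mol; the order that is called at B3LYP-D3(BJ)/def2-SVP, in 144 pairs, stands at B3LYP-D3(BJ)/def2-TZVP in 123, is turned round in none and is too close to call in 21; the count holds this pair too. Should a further pair of this class come up, the gap at B3LYP-D3(BJ)/def2-SVP carries over to B3LYP-D3(BJ)/def2-TZVP as it is, within 0.7 kcal/mol in eight cases of ten; the barriers themselves move at least twice as far: 1.6 kcal/mol in the median against 0.3 kcal/mol; these numbers are on the change of level alone, not on how true either level is. With 0.8 kcal/mol, the move of this pair's gap lies beyond the 0.7 kcal/mol that eight of ten keep; the order of the two is called at B3LYP-D3(BJ)/def2-SVP and too close to call at B3LYP-D3(BJ)/def2-TZVP.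

How often such an estimate holds was counted on some computed cases of the class; for further cases it may hold less often.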